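`[C:6]1(C)=[C:1]([C:7](=[O:5])[NH:2][c:3]2c(F)cccc2F)[C@@H](CC(C)C)C2C(=O)CCCC=2N1`

You asked what this amide does when it turns, and I begin with what stays the same on both sides of the step: every bond, the fused pair of rings, the ketone on the outer ring, the isobutyl arm on the tetrahedral ring carbon, and the methyl on C6. Here is the molecule. `[C:6]1(C)=[C:1]([C:7](=[O:5])[NH:2][c:3]2c(F)cccc2F)[C@@H](CC(C)C)C2C(=O)CCCC=2N1` What happens here is a rotation around the carbon-nitrogen bond in an N-aryl amide. Look first at the inner ring, which holds a ring nitrogen with its hydrogen, then C6, then C1, then the tetrahedral carbon. C1 is doubly bonded to C6 and carries C7 as its side chain. C7 holds the carbonyl oxygen O5 and is bonded to N2, and N2 holds H2 and an aryl ring through C3. That aryl ring has a fluorine on each carbon beside C3. The source of both geometries and energies is OrbMol v2, which is a neural network potential.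

The drawing gives the groups on N2 and leaves several things open. Which group faces O5 at each end? What path do those groups take? Does the bond stretch on the way? Does N2 keep its shape? Do C1-C7 and N2-C3 stay still? What does the crossing cost?

Start with the question of who faces O5. H2 and C3 trade places: H2 is on the side of O5 in the starting form, C3 in the final form. In the starting form the torsion angle O5-C7-N2-H2 is about 5°, at the top of the barrier 63°, in the final form about 160°. The torsion angle O5-C7-N2-C3 runs from about -165° in the starting form to -62° at the top of the barrier and to about 5° in the final form. At the top of the barrier both groups on N2 lean toward O5, one on each face of the carbonyl plane. Just one of the two ways over the top was calculated.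

Then comes the moving bond, with the atoms at its ends. At the top of the barrier C7-N2 stands at 1.46 Å; it is 1.38 Å in the starting form and 1.39 Å in the final form. At the top of the barrier C7-O5 measures 1.21 Å; it is 1.22 Å in the starting form and 1.22 Å in the final form. The sum of the three bond angles at N2 moves from 360° through about 335° at the top of the barrier to 356°.

The neighbouring bonds take part too. C1-C7 turns as well on the way. The departure from flat about C1-C7 goes from about 60° in the starting form to about 0° at the top of the barrier and to about 0° in the final form. A turn about N2-C3 comes with the motion. OrbMol v2 aims to copy ωB97M-V/def2-TZVPD.

We now read the energies at those three points. Gas-phase electronic energy is meant, counted from the first minimum, unless noted. The path crosses a saddle point 12.7 kcal/mol above the start in electronic energy, and the crossing costs 13.2 kcal/mol as the free energy of activation at 298 K and one atmosphere (low modes treated after Grimme). One initial conformer lies behind the barrier. The same saddle gives 11.0 kcal/mol in electronic energy for the reverse step. Counted from the start, the final form is 1.7 kcal/mol higher in electronic energy; in free energy at 298 K the end lies at 2.3 kcal/mol against the start.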